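Two bonds have to be made in `[CH:4]#[N+:9][CH2-:2].CC(=O)c1ccc([C:5]#[C:3]C)cc1>>CC(=O)c1ccc([C:5]2=[C:3](C)[CH:4]=[N:9][CH2:2]2)cc1`: C4-C3 and C2-C5. The step drawn here, read from left to right, is a 1,3-dipolar cycloaddition of a nitrile ylide to an alkyne. The drawing shows no bond that breaks outright. The ylide `[CH:4]#[N+:9][CH2-:2]` is a chain of three atoms: C4, N9 and C2. C4 bears one hydrogen and is triply bonded to N9, which carries the formal positive charge. N9 is singly bonded to C2, a methylene end that carries the formal negative charge. The two ends of this chain, C4 and C2, are the atoms that take up the new bonds, and each bears hydrogen alone besides its bond to N9. The alkyne `CC(=O)c1ccc([C:5]#[C:3]C)cc1` is internal, with its triple bond between C3 and C5. C3 bears a methyl group. C5 bears a benzene ring, and that ring carries an acetyl group para to the alkyne. The pairing as drawn joins C4 to the methyl-bearing carbon C3, and C2 to the aryl-bearing carbon C5. The product `CC(=O)c1ccc([C:5]2=[C:3](C)[CH:4]=[N:9][CH2:2]2)cc1` is neutral as drawn and holds a new five-membered ring of C2, C5, C3, C4 and N9. In that ring, C3 and C5 share a double bond, C4 and N9 share an imine double bond, and C2 is a methylene group between N9 and C5. Barriers from the complex of the two partners, in electronic energy, in the gas phase, on geometries optimised at B3LYP-D3(BJ)/def2-SVP. -2.8 kcal/mol: by so much this step's barrier moves from B3LYP/def2-SVP, 14.7 kcal/mol, to B3LYP-D3(BJ)/def2-SVP, 11.9 kcal/mol. The 42 steps of its class computed alike show -1.7 kcal/mol in the median for that change, eight of ten between -2.8 kcal/mol and -0.5 kcal/mol: this step lies at the lower edge of that span. Take the barrier at B3LYP/def2-SVP of a next step computed alike and add the median of its class; the barrier at B3LYP-D3(BJ)/def2-SVP should lie within 1.2 kcal/mol of that: in the class itself that held for eight of ten or more of the steps. Left as it stands, this step's 14.7 kcal/mol at B3LYP/def2-SVP lies 2.8 kcal/mol from its barrier at B3LYP-D3(BJ)/def2-SVP; with the median added the sum reads 13.0 kcal/mol and misses by 1.1 kcal/mol: within the allowance. This step belongs to the 42 steps counted.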